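Which groups sit on or next to the reacting atoms? The step as drawn is `C[C@:2]12[C@H]([N+](=O)[O-])[C@H](C3CC3)[C@H:8]([CH:5]=[N:3]1)[N:6]=[N:4]2>>C[C:2]1=[N:3][CH:5]=[CH:8][C@@H](C2CC2)[C@H]1[N+](=O)[O-].[N:6]#[N:4]`. C2 carries a methyl group and no hydrogen, while C8 carries one hydrogen. The ring carbon bonded to C2 bears a nitro group and one hydrogen. The ring carbon bonded to C8 bears a cyclopropyl group and one hydrogen. In the nitro group, the nitrogen has a formal positive charge and one oxygen a formal negative charge.

The step drawn here, read from left to right, is a retro-Diels-Alder loss of dinitrogen from the bicyclic adduct of an azine and an alkene.

How is the reactant built? C2 and C8 are its two bridgeheads, and three bridges of two atoms each join them. One bridge is N4 and N6, joined by a double bond, with N4 on C2 and N6 on C8. A second is N3 and C5, also joined by a double bond, with N3 on C2 and C5 on C8; C5 carries one hydrogen. The third is the pair of carbons that bear the nitro and cyclopropyl groups, joined by a single bond. Any two of the bridges close a six-membered ring with the bridgeheads.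

Which bonds break? Two do: C2-N4 breaks, and N6-C8 breaks. These are the two links that tie the nitrogen pair to the rest of the reactant. Once both are gone, N4 and N6 leave as dinitrogen, `N#N`, and their double bond has become a triple bond.

What becomes of the atoms left behind? The remaining two bridges make up the larger ring of `C[C:2]1=[N:3][CH:5]=[CH:8][C@@H](C2CC2)[C@H]1[N+](=O)[O-]`, which has six members, five of them carbon and one of them N3. C2-N3 rises to a double bond. C5-N3 drops to a single bond. C8-C5 rises to a double bond. The ring now holds the chain C2, N3, C5, C8 with double and single bonds in turn.

Where do the groups end up? The methyl group stays on C2, now a doubly bonded carbon, and C5 and C8 each keep one hydrogen. The nitro group stands on the ring carbon beside C2, and the cyclopropyl group on the ring carbon beside C8, as in the reactant.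

How far a bond has come means the share that it has made of its change in Wiberg bond order between the path's two ends; energies are electronic, at B3LYP-D3(BJ)/def2-SVP, in the gas phase, counted from the minimum at the reactant end of the path. The step has a barrier of 6.2 kcal/mol and a reaction energy of -35.8 kcal/mol. At the saddle point C2-N4 measures 1.84 Å (bond order 0.55) and N6-C8 measures 1.80 Å (bond order 0.60). 37%: so far, on the mean, the two breaking bonds have come at the saddle point; over 376 steps of the class, computed alike, the median is 39%, and the middle eight tenths run from 36% to 42%: this step lies at the lower edge of that span, within a point of its end. Of these steps the half with a reaction energy of -35.3 kcal/mol or under has its saddle points at a median of 38%, the other half at 39%: within a point of each other: in this class the two halves do not part; this step is of the more downhill half. Three classes computed alike, in the order of their median reaction energies, each with that median and with the median of how far the bonds have come at its saddle points: this step's own class, 376 steps: -35.3 kcal/mol, 39%; 64 steps of the kind a 1,3-dipolar cycloaddition of a diazo compound to a thiocarbonyl group: -21.1 kcal/mol, 32%; 155 steps of the kind a 1,3-borotropic shift of an allylboron compound: +4.5 kcal/mol, 54%. On a next step of this step's class allow for 3 points to either side of the class's median: eight of ten or more of its steps lie within that.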